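Ring first: in `C=[CH:2]C.[H]/N=[C:9](/C)[N:4](C)C>>C[NH:4]C.[H]/N=[C:9](/C)[C:2](=C)C` the reacting atoms at the saddle point make a ring of four: C2, H2, N4 and C9. A carbon-carbon bond forms, a hydrogen-nitrogen bond forms, a carbon-hydrogen bond breaks and a carbon-nitrogen bond breaks: this step and the other members of its class, steps that start from two molecules, taken from a public data set and computed anew, share this pattern of bonds. Membership goes by the changing bonds and by which of them share an atom, not by what else the molecules bear; the largest member has 10 non-hydrogen atoms.

One molecule is propene, `C=[CH:2]C`. Its C2 is the middle carbon of the chain: it has a double bond to the methylene end, a single bond to the methyl group, and a bond to H2, the one hydrogen on that carbon. The other molecule is an amidine, `[H]/N=[C:9](/C)[N:4](C)C`. Its C9 is the carbon of the amidine group and carries no hydrogen: it has a double bond to a nitrogen with one hydrogen of its own, a single bond to a methyl group, and a single bond to N4. N4 is a dimethylamino nitrogen: it bears two methyl groups and no hydrogen. At C2, C2-H2 breaks and C9-C2 forms. At N4, N4-C9 breaks and N4-H2 forms. New in the products: N4 bears the former H2 beside its two methyl groups, in dimethylamine, `C[NH:4]C`, and C9 bears C2 in the place of N4, in `[H]/N=[C:9](/C)[C:2](=C)C`, where C2 has C9 in the place of H2.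

B3LYP-D3(BJ)/def2-SVP for energies, geometries and harmonic frequencies alike, ideal gases at 298.15 K and 1 atm each; in this class two molecules meet at the saddle point, and barriers count from the separated molecules. Three terms lead from the electronic barrier to the free energy of activation: zero-point energy, thermal enthalpy, and minus the temperature times the entropy, each as a change. The electronic barrier of this step, 71.9 kcal/mol, becomes 83.0 kcal/mol in free energy: the correction amounts to +11.1 kcal/mol. By itself the entropy term is +12.9 kcal/mol: two molecules that moved freely are one unit at the saddle point, and that motion is now vibration. Counted over 130 of the class's steps, the correction has a median of +9.7 kcal/mol; the middle four fifths reach from +8.3 kcal/mol to +11.2 kcal/mol; the step told here lies inside that range. Adding 9.7 kcal/mol to the electronic barrier of each of these steps gave the one in free energy to within 1.5 kcal/mol in at least four cases in five: the margin to keep. Here: 71.9 kcal/mol plus 9.7 kcal/mol makes 81.6 kcal/mol, against 83.0 kcal/mol computed: 1.4 kcal/mol apart, inside the margin.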